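`C/[C:4]([CH3:8])=[CH:10]/[CH-:5][N+:7]#[C:2]c1c(F)c(F)c(F)c(F)c1F`

Where does H8 stand at the saddle point of `C/[C:4]([CH3:8])=[CH:10]/[CH-:5][N+:7]#[C:2]c1c(F)c(F)c(F)c(F)c1F>>C[C:4](=[CH2:8])/[CH:10]=[CH:5]\[N:7]=[CH:2]\c1c(F)c(F)c(F)c(F)c1F`?

The step drawn here, read from left to right, is a [1,6] shift of hydrogen from a methyl group, cis to the dipole on the far carbon of the vinyl group, to the nitrile carbon of a C-vinyl nitrile ylide, giving a 2-azatriene.

Which bonds have to change? H8-C8 breaks and H8-C2 forms. Along the chain between those two carbons, C8-C4 rises to a double bond, C4-C10 drops to a single bond, C10-C5 rises to a double bond and N7-C2 drops from a triple to a double bond.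

What sits on the reacting atoms? C8 is one of the two methyl carbons on C4, and it gives up one of its three hydrogens. C2 carries a pentafluorophenyl ring and stands in a triple bond to N7, which bears the formal positive charge. The formal negative charge lies on C5, next to N7. How do the two carbons share the hydrogen on its way across, and does its charge change?

At the saddle point the optimised structure has lengths of 1.42 Å for H8-C2 and 1.30 Å for H8-C8 at the transition state. The path starts from H8-C8 measuring 1.11 Å at the reactant end of the path and arrives at H8-C2 measuring 1.10 Å at the product end of the path.

Charges are IAO charges and bond orders are Wiberg bond orders in the IAO basis, at B3LYP-D3(BJ)/def2-SVP. H8 holds a charge of 0.14 e on H8 at the reactant end of the path and a charge of 0.14 e on H8 at the transition state.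

How far has each of the two bonds to H8 come? In the calculation, H8-C8 has made 44% of its change in bond order, and H8-C2 has made 43% of its change in bond order. At the transition state, H8-C8 and H8-C2 are about equally far along.

And the chain between them? The saddle point has a C8-C4 bond order of 1.24 at the transition state, a C10-C5 bond order of 1.29 and a C4-C10 bond order of 1.53. The saddle point is central, and along the path the bonds change in one stage.

How high is the climb to that point? The setting, unless another is named: enthalpy, ωB97M-V/def2-TZVP//B3LYP-D3(BJ)/def2-SVP, the gas phase, with a barrier measured from the reactant at its lowest located minimum. The calculation gives a 12.8 kcal/mol barrier above the reactant at its lowest located minimum, in enthalpy at ωB97M-V/def2-TZVP//B3LYP-D3(BJ)/def2-SVP in the gas phase.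

Where does the step end? It comes out with a reaction energy that comes to -25.2 kcal/mol between the reactant and the product, each at its lowest located minimum, in enthalpy at ωB97M-V/def2-TZVP//B3LYP-D3(BJ)/def2-SVP in the gas phase.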